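The step as drawn is `C/[CH:7]=[CH:5]/[CH:9]=[CH2:1].C/[N:4]=[CH:2]/C1CC1>>C[C@H:7]1[CH:5]=[CH:9][CH2:1][C@@H:2](C2CC2)[N:4]1C`. In the diene `[CH2:1]=[CH:9]/[CH:5]=[CH:7]/C`, the terminal atom C7 carries a methyl group and stands next to C5, while the other terminal atom, C1, is a methylene end and stands next to C9. In the second molecule, `C/[N:4]=[CH:2]/C1CC1`, C2 and N4 are the two ends of a double bond: N4 carries a methyl group, and C2 carries a cyclopropyl group and one hydrogen.

Which bonds must change? In the product C1 is joined to C2 and C7 to N4, so two bonds form, C1-C2 and C7-N4, and a six-membered ring closes. C9-C5 rises to a double bond. C1-C9, C5-C7 and C2-N4 each drop to a single bond.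

As drawn, from left to right, this step is a hetero-Diels-Alder reaction of a diene with a heterodienophile.

Where was the geometry found? The saddle point and the minima on both sides were optimised at B3LYP-D3(BJ)/def2-SVP. At the saddle point the reacting atoms form a ring of six atoms, and the arrangement is endo, with cyclopropyl as the reference group.

How high is the saddle point at the geometry's own level? Energies are given in electronic energy at B3LYP-D3(BJ)/def2-SVP in the gas phase and a barrier is counted from the separated molecules, unless something else is named. For this step the calculation gives a barrier of 21.3 kcal/mol above the separated molecules, in electronic energy at B3LYP-D3(BJ)/def2-SVP in the gas phase.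

What do other levels give as single points on those geometries? Take B3LYP-D3(BJ)/6-31G(d) next. This step then has a barrier of 21.8 kcal/mol above the separated molecules, in electronic energy at B3LYP-D3(BJ)/6-31G(d)//B3LYP-D3(BJ)/def2-SVP in the gas phase.

And with ωB97M-V/def2-TZVP? On the same geometries this step has a barrier of 26.8 kcal/mol above the separated molecules, in electronic energy at ωB97M-V/def2-TZVP//B3LYP-D3(BJ)/def2-SVP in the gas phase.

Now the two ends of the path: what separates the relaxed molecules of each side? The geometry's own level gives a -27.3 kcal/mol reaction energy between the separate, relaxed molecules of the two sides, in electronic energy at B3LYP-D3(BJ)/def2-SVP in the gas phase. The next level, on the same geometries, gives a -25.5 kcal/mol reaction energy between the separate, relaxed molecules of the two sides, in electronic energy at B3LYP-D3(BJ)/6-31G(d)//B3LYP-D3(BJ)/def2-SVP in the gas phase. The remaining level, again on those geometries, comes to a -28.2 kcal/mol reaction energy between the separate, relaxed molecules of the two sides, in electronic energy at ωB97M-V/def2-TZVP//B3LYP-D3(BJ)/def2-SVP in the gas phase.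

How large is the shift in the barrier at each of the other levels? Taking the levels in the same order, with B3LYP-D3(BJ)/def2-SVP as the reference, B3LYP-D3(BJ)/6-31G(d)//B3LYP-D3(BJ)/def2-SVP moves the barrier, counted from the separated molecules, by no more than 0.5 kcal/mol, in electronic energy in the gas phase: the two values count as about the same. For the remaining level, with B3LYP-D3(BJ)/def2-SVP as the reference, ωB97M-V/def2-TZVP//B3LYP-D3(BJ)/def2-SVP gives a barrier, counted from the separated molecules, that is 5.5 kcal/mol higher, in electronic energy in the gas phase.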